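`CC[C:9]#[N+:4][CH-:7][C:2](CC)=[O:8]`

At the transition state of this step, how far apart are O8 and C9 still?

The reaction as drawn, so I can come back to it: `CC[C:9]#[N+:4][CH-:7][C:2](CC)=[O:8]>>CC[c:9]1[n:4][cH:7][c:2](CC)[o:8]1`. As drawn, from left to right, this step is a ring closure of a C-acyl nitrile ylide to an oxazole.

Reading the drawing atom by atom, the open chain runs C9, N4, C7, C2, O8. C9 carries an ethyl group and a triple bond to N4. N4 bears the formal plus charge. C7 bears the formal minus charge and one hydrogen. C2 carries the second ethyl group and a double bond to O8. The product has a five-membered ring and no formal charges. One new bond is drawn, C9-O8, and it closes that ring; no bond breaks as drawn. The rest is a reshuffling inside the ring: C9-N4 starts as a triple bond, C2-O8 as a double bond, C7-C2 as a single bond.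

So the open questions are these. How far has the new bond come at the saddle point? What has happened by then to the three bonds of the chain? Does charge move onto O8 or away from C9 on the way up? How high is the climb, and where does the step end?

The charges are IAO charges and the bond orders are of Wiberg's kind, in the IAO basis, at B3LYP-D3(BJ)/def2-SVP.

The optimised saddle point has C9-O8 at 2.52 Å at the transition state; the ring in the product has C9-O8 at 1.36 Å at the product end of the path. In bond order terms, C9-O8 stands at 10% of its change in bond order at the transition state, with a bond order of 0.17 for C9-O8.

Inside the chain, the same structure carries a bond order of 2.20 for C9-N4, a bond order of 1.63 for C2-O8 and a bond order of 1.22 for C7-C2.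

Now the charges on the two atoms that meet. The carbon end has a charge of 0.06 e on C9 at the reactant end of the path and a charge of 0.15 e on C9 at the transition state. The oxygen end has a charge of -0.47 e on O8 at the reactant end of the path and a charge of -0.49 e on O8 at the transition state.

Where does this saddle point lie between the two ends of the path? This is an early transition state.

That leaves the energies. Convention for my notes: what follows is electronic energy at ωB97M-V/def2-TZVP on geometries from B3LYP-D3(BJ)/def2-SVP in the gas phase, with each barrier counted from the reactant at its lowest located minimum, wherever nothing else is named.

The climb comes out as a barrier that comes to 0.9 kcal/mol in electronic energy above the reactant at its lowest located minimum at ωB97M-V/def2-TZVP//B3LYP-D3(BJ)/def2-SVP in the gas phase.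

The step ends with a reaction energy of -47.8 kcal/mol in electronic energy between the reactant and the product, each at its lowest located minimum at ωB97M-V/def2-TZVP//B3LYP-D3(BJ)/def2-SVP in the gas phase.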